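`C[N:7]=[N+:4]=[N-:2].Fc1cc(F)cc(C[C:3]#[CH:6])c1`

Start with what sits on the reacting atoms. One partner is a small chain of three nitrogens: a methyl group on N7, nothing further on N4 in the middle, which bears the formal plus charge, or on N2 at the end, which bears the formal minus charge. The other partner has a carbon-carbon triple bond between C6, which carries a hydrogen, and C3, which carries a methylene group leading to a benzene ring with two fluorines. The reaction as drawn is `C[N:7]=[N+:4]=[N-:2].Fc1cc(F)cc(C[C:3]#[CH:6])c1>>C[n:7]1[n:4][n:2][c:3](Cc2cc(F)cc(F)c2)[cH:6]1`.

As drawn, from left to right, this step is a 1,3-dipolar cycloaddition of an azide to an alkyne.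

Two bonds form, N7-C6 and N2-C3, and they close a ring of five atoms in the product. The methyl group stays on N7, and the methylene group stays on C3.

As a synthetic chemist, I want a number for the climb to the saddle point. How high is it, and how far does that number differ from one level to another? What does each level give for the step as a whole?

The saddle point and the minima on both sides were optimised at B3LYP-D3(BJ)/def2-SVP, and every other level is a single-point energy on those geometries. Here the level is B3LYP-D3(BJ)/def2-SVP in the gas phase, energies are told in electronic energy and a barrier is measured from the separated molecules, save where something else is named. On that footing, the calculation gives a barrier of 14.3 kcal/mol above the separated molecules, in electronic energy at B3LYP-D3(BJ)/def2-SVP in the gas phase.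

Take the level with the same basis set next, which brings a barrier of 14.3 kcal/mol above the separated molecules, in electronic energy at PBE0-D3(BJ)/def2-SVP//B3LYP-D3(BJ)/def2-SVP in the gas phase. Another functional on another basis set brings a barrier of 18.6 kcal/mol above the separated molecules, in electronic energy at M06-2X/6-31G(d)//B3LYP-D3(BJ)/def2-SVP in the gas phase. The remaining level comes out with a barrier of 19.7 kcal/mol above the separated molecules, in electronic energy at ωB97X-D/6-311+G(d,p)//B3LYP-D3(BJ)/def2-SVP in the gas phase.

Now for the energy of the whole step, from the starting materials to the product, with the levels in the same sequence. The geometry's own level has a reaction energy of -76.4 kcal/mol between the separate, relaxed molecules of the two sides, in electronic energy at B3LYP-D3(BJ)/def2-SVP in the gas phase. Next stands a reaction energy of -85.8 kcal/mol between the separate, relaxed molecules of the two sides, in electronic energy at PBE0-D3(BJ)/def2-SVP//B3LYP-D3(BJ)/def2-SVP in the gas phase. Then comes a reaction energy of -81.1 kcal/mol between the separate, relaxed molecules of the two sides, in electronic energy at M06-2X/6-31G(d)//B3LYP-D3(BJ)/def2-SVP in the gas phase. The final entry is a reaction energy of -77.5 kcal/mol between the separate, relaxed molecules of the two sides, in electronic energy at ωB97X-D/6-311+G(d,p)//B3LYP-D3(BJ)/def2-SVP in the gas phase.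

Back to the barrier, and to the gap between each level and the one that supplied the geometries. Here from B3LYP-D3(BJ)/def2-SVP to PBE0-D3(BJ)/def2-SVP//B3LYP-D3(BJ)/def2-SVP the barrier, counted from the separated molecules, moves by 0.0 kcal/mol: the two values count as about the same; both barriers are in electronic energy in the gas phase. For the second single point, with B3LYP-D3(BJ)/def2-SVP as the reference, M06-2X/6-31G(d)//B3LYP-D3(BJ)/def2-SVP gives a barrier, counted from the separated molecules, that is 4.3 kcal/mol higher, in electronic energy in the gas phase. For the third, with B3LYP-D3(BJ)/def2-SVP as the reference, ωB97X-D/6-311+G(d,p)//B3LYP-D3(BJ)/def2-SVP gives a barrier, counted from the separated molecules, that is 5.4 kcal/mol higher, in electronic energy in the gas phase.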